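`Clc1ccc([N:8]=[N+:1]=[N-:4])cc1.C/[CH:3]=[CH:9]/[N+](=O)[O-]`

Take the ring of five atoms in which the bonds change, N8, N1, N4, C3 and C9, and find it in the reaction as drawn: `Clc1ccc([N:8]=[N+:1]=[N-:4])cc1.C/[CH:3]=[CH:9]/[N+](=O)[O-]>>C[C@@H:3]1[N:4]=[N:1][N:8](c2ccc(Cl)cc2)[C@H:9]1[N+](=O)[O-]`. Read the azide along its chain: N8 carries the chlorinated benzene ring, N1 is the middle nitrogen, N4 the terminal one. In the alkene, C9 carries the nitro group and C3 the methyl group. Two new bonds close the ring, N8-C9 and N4-C3. C9-C3 drops to a single bond, and so does N8-N1.

As drawn, from left to right, this step is a 1,3-dipolar cycloaddition of an azide to an alkene.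

So how high is the saddle point on the way to that ring? And when somebody quotes you one number for it, which number is that? Which kind of energy does it use, and what changes if you swap the kind, the level or the medium?

We need a convention to start from: unless something else is named, barriers are counted from the separated molecules and given in electronic energy, in the gas phase, at ωB97M-V/def2-TZVP//B3LYP-D3(BJ)/def2-SVP. On that footing, the calculation arrives at an 18.9 kcal/mol barrier at ωB97M-V/def2-TZVP//B3LYP-D3(BJ)/def2-SVP in the gas phase, in electronic energy, above the separated molecules.

Now keep the saddle point and change the kind of energy. Zero-point energy is the vibrational energy that every molecule retains even in its lowest vibrational state. With that term included, you have a 20.0 kcal/mol barrier at ωB97M-V/def2-TZVP//B3LYP-D3(BJ)/def2-SVP in the gas phase, in electronic energy with zero-point energy, above the separated molecules. What about enthalpy? Here you find a 19.5 kcal/mol barrier at ωB97M-V/def2-TZVP//B3LYP-D3(BJ)/def2-SVP in the gas phase, in enthalpy, above the separated molecules. Seen as a shift, the barrier, counted from the separated molecules, moves by 0.6 kcal/mol when enthalpy takes the place of electronic energy at B3LYP-D3(BJ)/def2-SVP in the gas phase: the two values count as about the same.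

Free energy is the next kind to try, and its harmonic form comes out as a 33.1 kcal/mol barrier at ωB97M-V/def2-TZVP//B3LYP-D3(BJ)/def2-SVP in the gas phase, in free energy (harmonic, 1 atm), above the separated molecules. Treat the low modes differently and you have a 34.1 kcal/mol barrier at ωB97M-V/def2-TZVP//B3LYP-D3(BJ)/def2-SVP in the gas phase, in free energy (low modes after Grimme, 1 atm), above the separated molecules. The standard state is the last switch. With the harmonic treatment, you now have a 31.2 kcal/mol barrier at ωB97M-V/def2-TZVP//B3LYP-D3(BJ)/def2-SVP in the gas phase, in free energy (harmonic, 1 M), above the separated molecules. With the low modes after Grimme, you reach a 32.2 kcal/mol barrier at ωB97M-V/def2-TZVP//B3LYP-D3(BJ)/def2-SVP in the gas phase, in free energy (low modes after Grimme, 1 M), above the separated molecules.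

Next, go back to electronic energy, keep the geometries and vary the level. Here are the values side by side: the barrier in electronic energy above the separated molecules in the gas phase, always with the saddle point and the minima on both sides as optimised at B3LYP-D3(BJ)/def2-SVP, comes to 12.5 kcal/mol at B3LYP-D3(BJ)/def2-SVP, 17.4 kcal/mol at M06-2X/6-311+G(d,p), 21.4 kcal/mol at M06-2X/def2-TZVP, 15.9 kcal/mol at PBE0-D3(BJ)/def2-TZVP and 18.9 kcal/mol at ωB97M-V/def2-TZVP. How far does each one stand from the level of the geometry? Take them in turn. From B3LYP-D3(BJ)/def2-SVP to M06-2X/6-311+G(d,p)//B3LYP-D3(BJ)/def2-SVP the barrier, counted from the separated molecules, rises by 4.9 kcal/mol; both barriers are in electronic energy in the gas phase. Then, from B3LYP-D3(BJ)/def2-SVP to M06-2X/def2-TZVP//B3LYP-D3(BJ)/def2-SVP the barrier, counted from the separated molecules, rises by 8.9 kcal/mol; both barriers are in electronic energy in the gas phase. Finally, from B3LYP-D3(BJ)/def2-SVP to PBE0-D3(BJ)/def2-TZVP//B3LYP-D3(BJ)/def2-SVP the barrier, counted from the separated molecules, rises by 3.4 kcal/mol; both barriers are in electronic energy in the gas phase.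

Solvent comes last. What does a continuum do to the climb? At B3LYP-D3(BJ)/def2-SVP, in electronic energy, a conductor-like polarizable continuum model of acetonitrile in place of the gas phase raises the barrier, counted from the separated molecules, by 2.3 kcal/mol. Turn to the other solvent, and at B3LYP-D3(BJ)/def2-SVP, in electronic energy, a conductor-like polarizable continuum model of toluene in place of the gas phase raises the barrier, counted from the separated molecules, by 1.3 kcal/mol. One more comparison remains. At B3LYP-D3(BJ)/def2-SVP, in electronic energy, the SMD (solvation model based on density) continuum model of toluene in place of the gas phase moves the barrier, counted from the separated molecules, by 0.4 kcal/mol: the two values count as about the same.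

And where does the step lead, once the ring has closed?

The step shows a reaction energy of -20.3 kcal/mol at B3LYP-D3(BJ)/def2-SVP in the gas phase, in electronic energy, between the minima at the two ends of the path.

The step has a reaction energy of -25.6 kcal/mol at ωB97M-V/def2-TZVP//B3LYP-D3(BJ)/def2-SVP in the gas phase, in electronic energy, between the minima at the two ends of the path.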